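In `C=[C:3](C)[NH:6][C:8](C)=[O:7]>>[H]/[N:6]=[C:8](\C)[O:7][C:3](=C)C`, the bond to be made is C3-O7 and the bond to be broken is N6-C3. The class of this step gathers steps that start from one molecule, drawn from two public data sets and recomputed at one level, in each of which, as here, a carbon-oxygen bond forms, a carbon-nitrogen bond breaks, a carbon-nitrogen single bond becomes a double bond and a carbon-oxygen double bond becomes a single bond. Of a structure only the changing bonds, and which of them have an atom in common, decide on membership; 10 non-hydrogen atoms is the largest member's size. The reactant is an enamide, a secondary amide with an isopropenyl group on its nitrogen. N6 bears one hydrogen and is bonded to the carbonyl carbon C8 and to the alkene carbon C3. C3 carries a methyl group and a methylene end, joined to it by a carbon-carbon double bond. C8 carries a methyl group and the carbonyl oxygen O7. The chain from O7 to C3 runs through C8 and N6, and two atoms therefore separate the oxygen from the carbon that it has to bond to. At the saddle point the reacting atoms C3, N6, C8 and O7 form a ring of four atoms. The product is an isomer of the reactant, the isopropenyl ester of ethanimidic acid, an imidate. In it, C3-O7 is the new bond, and C3 now bears O7 in the place of N6. N6-C8 rises to a double bond, leaving N6 with its hydrogen and C8 as its two neighbours. C8-O7 drops to a single bond. Measured from the minimum at the reactant end of the path, the two barriers share one level, B3LYP-D3(BJ)/def2-SVP in the gas phase, which also gave geometries and harmonic frequencies; in this class one molecule passes through the saddle point. At absolute zero the vibrations still hold energy, the zero-point energy; its change up to the saddle point corrects the electronic barrier. -2.5 kcal/mol: that is the correction of this step, whose barrier is 66.7 kcal/mol in electronic energy and 64.2 kcal/mol with zero-point energy. Counted over 111 of the class's steps, the correction has a median of -2.5 kcal/mol; the middle four fifths reach from -2.8 kcal/mol to -1.6 kcal/mol; the step told here lies inside that range. On a further step of the class take 2.5 kcal/mol off the electronic barrier and keep a margin of 0.9 kcal/mol: that held in at least four of five counted steps. For this step the median correction gives 64.2 kcal/mol, the computed barrier 64.2 kcal/mol: a gap of 0.0 kcal/mol, inside the margin.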